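I write the step down before I think about it: `Cn1c(C[OH:2])c(-c2ccccc2)c2cc(Cl)ccc2c1=O.CC(C)[C:9](=O)[n+:5]1ccc(N2CCCC2)cc1.CC(C)[C:1](=O)[O-:4]>>CC(C)[C:9](=O)[O:2]Cc1c(-c2ccccc2)c2cc(Cl)ccc2c(=O)n1C.CC(C)[C:1](=O)[OH:4].c1c[n:5]ccc1N1CCCC1`. The change drawn is an acyl transfer from an acyl pyridinium ion to an alcohol, with a carboxylate taking the proton. The forecaster was given the drawings, the changing bonds, the method and the questions, and no number. The first thing the forecaster thought of was a single concerted but asynchronous event. It expected no stable tetrahedral intermediate.

I pin down the atoms before going on. O2 is the hydroxyl oxygen of the substrate, and it carries H2. It sits on a methylene group attached to the ring. C9 is the carbonyl carbon of the isobutyryl pyrrolidinopyridinium, bonded to N5. N5 carries the formal positive charge. Its ring has a pyrrolidine ring at the position across from N5. The isobutyrate has two oxygens on C1, and O4 carries the formal negative charge. O2-C9 forms. H2-O4 forms. C9-N5 breaks. O2-H2 breaks. In the products O2 is an ester oxygen, the former H2 sits on O4, and N5 is a neutral pyridine nitrogen.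

Now the barrier. The forecaster reasoned that the carboxylate would be the only strong base available in the gas phase. It expected a tight, well-organised ion pair in the reactants. It reasoned that the charge attraction would have to be partly reorganised to reach the transition state. The forecaster argued that the pyrrolidino group would stabilise the cation by donating into the pyridinium. It inferred a less eager acylating agent and a poorer leaving group than a plain pyridine. It judged that the isopropyl group would hinder attack at C9. All of this should push the barrier up. The forecaster reasoned that charge neutralisation should be a strong driving force as the proton moved to the carboxylate. It expected that force to hold the barrier down.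

Next, the transition state. The forecaster assumed that an alcohol oxygen would become nucleophilic enough only when substantially deprotonated. It reasoned that bonding to the cationic acyl carbon would make that oxygen much more acidic. It expected H2 to sit closer to O4 than to O2. The forecaster pictured the new O2-C9 bond as well advanced but long, since C9 would be turning tetrahedral with the pyridine attached.

I turn to the calculation. The source of both geometries and energies is the neural network potential OrbMol v2. The potential approximates ωB97M-V/def2-TZVPD. A small network taught on like steps at the potential's target DFT level adjusted the electronic energies and left the geometries unchanged. Counting starts at the path's first minimum, in gas-phase electronic energy; at the start of the path the molecules form a single complex.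

I ask for the height of the climb. The step has a 6.2 kcal/mol barrier. The blind guess of 13.0 kcal/mol for the barrier came out 6.8 kcal/mol too high. For the step as a whole I write down a reaction energy of -16.3 kcal/mol between the path's two minima, with the products still together as one complex. The start is one located arrangement of the partners, in one conformer, which need not be the lowest.

Now the bonds, one at a time. Wiberg bond orders come from GFN2-xTB. I begin with the leaving pyridine. The reactant side has a C9-N5 separation of 1.46 Å at the path's reactant end. The saddle point has C9-N5 measuring 1.51 Å at the saddle point, and I note a C9-N5 bond order of 0.86.

I move to the proton. Here I note an O2-H2 bond order of 0.29 and an H2-O4 bond order of 0.54. On the carboxylate I note a C1-O4 bond order of 1.28. The reactant side has O2-H2 at 1.01 Å at the reactant end of the path. The product side has an H2-O4 distance of 0.97 Å at the path's end. The saddle point has O2-H2 of length 1.32 Å at the transition state and H2-O4 measuring 1.12 Å at the transition state. The guess of 1.10 Å for H2-O4 was 0.02 Å too short.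

One bond remains, the new carbon-oxygen bond. The saddle point gives it an O2-C9 bond order of 0.27. The product side has O2-C9 of length 1.36 Å at the end of the path. The optimised saddle point shows O2-C9 of length 2.05 Å. The forecast of 1.70 Å for O2-C9 was 0.35 Å too short. Zero-point energy is missing from the electronic energies, while a hydrogen moves in this step. The path ends with the pyridine off the carbon, and a shallow adduct in between cannot be ruled out at the reference level.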